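`O=[c:2]1[o:4][n:1][c:7]([CH:9]2CCC2)[o:5]1`

The ring of the reactant has five atoms: C2, O4, N1, C7 and O5. C2 carries the carbonyl oxygen outside the ring and stands between O4 and O5. N1 is bonded to O4 and C7, and C7 bears the cyclobutyl group through C9. The step as drawn is `O=[c:2]1[o:4][n:1][c:7]([CH:9]2CCC2)[o:5]1>>O=[C:2]=[O:4].C1C[CH:9]([N:1]=[C:7]=[O:5])C1`. As drawn, from left to right, this step is a loss of carbon dioxide from a dioxazolone to an isocyanate (the Lossen type). Read from the drawing, C9-N1 forms, while C9-C7, N1-O4 and C2-O5 break. C2 leaves with O4 and its carbonyl oxygen as carbon dioxide, and C7 keeps N1 and O5 in the isocyanate.

The forecaster reasoned that two strong cumulated double bond systems would appear and that carbon dioxide would be exceptionally stable. It expected the loss of the weak N1-O4 single bond to add to the driving force, so the reaction should run strongly downhill. The forecaster argued that the barrier should depend on how much bond cleavage must be paid for before the new bonds compensate. It reasoned that breaking N1-O4 and C2-O5 while stretching C9-C7 would be costly. The forecaster judged the cyclobutyl group to be a reasonably good migrating group, and it expected the simultaneous growth of both fragments to hold the barrier down.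

How high is the saddle point? For what comes now, unless something else is named, an energy here is an electronic energy at ωB97M-V/def2-TZVP on geometries from B3LYP-D3(BJ)/def2-SVP in the gas phase, and a barrier is counted from the reactant at its lowest located minimum. The calculation arrives at a barrier in electronic energy above the reactant at its lowest located minimum at ωB97M-V/def2-TZVP//B3LYP-D3(BJ)/def2-SVP in the gas phase that comes to 41.4 kcal/mol. The blind forecast of 32.0 kcal/mol for the barrier in electronic energy above the reactant at its lowest located minimum at ωB97M-V/def2-TZVP//B3LYP-D3(BJ)/def2-SVP in the gas phase lies 9.4 kcal/mol under the calculated value.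

The zero-point term comes first, with a barrier in electronic energy with zero-point energy above the reactant at its lowest located minimum at ωB97M-V/def2-TZVP//B3LYP-D3(BJ)/def2-SVP in the gas phase that comes to 38.3 kcal/mol. Enthalpy comes next, with a barrier in enthalpy above the reactant at its lowest located minimum at ωB97M-V/def2-TZVP//B3LYP-D3(BJ)/def2-SVP in the gas phase that comes to 39.0 kcal/mol. The free energy of activation is the difference in Gibbs free energy between the saddle point and the reactant, the quantity that enters the rate of the step. For this quantity the calculation reports a barrier in free energy (harmonic, 1 atm) above the reactant at its lowest located minimum at ωB97M-V/def2-TZVP//B3LYP-D3(BJ)/def2-SVP in the gas phase that comes to 37.4 kcal/mol. Going from electronic energy to free energy (harmonic, 1 atm) at B3LYP-D3(BJ)/def2-SVP in the gas phase lowers the barrier, counted from the reactant at its lowest located minimum, by 4.0 kcal/mol. A different treatment of the low modes brings a barrier in free energy (low modes after Grimme, 1 atm) above the reactant at its lowest located minimum at ωB97M-V/def2-TZVP//B3LYP-D3(BJ)/def2-SVP in the gas phase that comes to 37.6 kcal/mol. The change of standard state appears in a barrier in free energy (harmonic, 1 M) above the reactant at its lowest located minimum at ωB97M-V/def2-TZVP//B3LYP-D3(BJ)/def2-SVP in the gas phase that comes to 37.4 kcal/mol and in a barrier in free energy (low modes after Grimme, 1 M) above the reactant at its lowest located minimum at ωB97M-V/def2-TZVP//B3LYP-D3(BJ)/def2-SVP in the gas phase that comes to 37.6 kcal/mol.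

The count may also start from the minimum at the reactant end of the path, and there the calculation shows a barrier in electronic energy above the minimum at the reactant end of the path at ωB97M-V/def2-TZVP//B3LYP-D3(BJ)/def2-SVP in the gas phase that comes to 41.4 kcal/mol.

Where does the step lead? The path ends with a reaction energy of -40.5 kcal/mol in electronic energy between the minima at the two ends of the path at ωB97M-V/def2-TZVP//B3LYP-D3(BJ)/def2-SVP in the gas phase. The calculation also gives a reaction energy of -45.5 kcal/mol in electronic energy between the minima at the two ends of the path at B3LYP-D3(BJ)/def2-SVP in the gas phase. The products show a reaction energy of -37.0 kcal/mol in electronic energy between the separate, relaxed molecules of the two sides at ωB97M-V/def2-TZVP//B3LYP-D3(BJ)/def2-SVP in the gas phase. The blind forecast of -65.0 kcal/mol for the reaction energy in electronic energy between the separate, relaxed molecules of the two sides at ωB97M-V/def2-TZVP//B3LYP-D3(BJ)/def2-SVP in the gas phase lies 28.0 kcal/mol under the calculated value.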